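`CC(=O)/[CH:8]=[CH:7]/COC/[CH:5]=[CH:9]/[CH:3]=[CH2:4]`

An acetyl group sits on C8, next to the double bond C8-C7, in the open-chain ether on the left of this reaction: `CC(=O)/[CH:8]=[CH:7]/COC/[CH:5]=[CH:9]/[CH:3]=[CH2:4]>>CC(=O)[C@@H:8]1[CH2:4][CH:3]=[CH:9][C@H:5]2COC[C@H:7]21`. As drawn, from left to right, this step is an intramolecular Diels-Alder reaction. C7 bears one hydrogen and a methylene group, and that methylene group leads through the ether oxygen to a second methylene group on C5. Three atoms, carbon, oxygen and carbon, link C7 to C5 in the chain. C5 begins the other unsaturated part of the molecule: C5 is double-bonded to C9, C9 is singly bonded to C3, and C3 is double-bonded to the terminal methylene carbon C4. These four carbons make up the diene, with the oxygen-bearing chain on its end C5 and two hydrogens on its other end C4. The dienophile is the pair C7 and C8, with the chain on C7 and the acetyl group on C8. The double bonds C8-C7 and C9-C5 are both drawn trans. Two bonds form: C4-C8 joins the methylene end of the diene to the carbon bearing the acetyl group, and C5-C7 joins the two carbons that carry the chain. C8-C7 drops to a single bond. C4-C3 and C9-C5 each drop to a single bond, and C3-C9 rises to a double bond. The product holds a new six-membered carbocycle of C8, C4, C3, C9, C5 and C7, and a five-membered ring containing the ether oxygen, fused to the carbocycle along the new bond C5-C7. C4 is now a ring methylene, C8 bears the acetyl group and one hydrogen, and C5 and C7 each bear one hydrogen and one methylene group of the oxygen bridge. C8, C5 and C7 are drawn as stereocentres. B3LYP-D3(BJ)/def2-SVP, gas phase, for energies, geometries and harmonic frequencies alike; in this class one molecule passes through the saddle point, and both barriers count from the reactant at its lowest located minimum. Added here is the change in zero-point energy, the energy that a molecule's vibrations keep even at absolute zero. 18.7 kcal/mol in electronic energy, 19.9 kcal/mol with zero-point energy: a correction of +1.2 kcal/mol. Over 338 counted reactions of the class: a median of +0.8 kcal/mol, +0.4 kcal/mol to +1.1 kcal/mol for four in five. Adding 0.8 kcal/mol to the electronic barrier of each of these reactions gave the one with zero-point energy to within 0.4 kcal/mol in at least four cases in five: the margin to keep. For this reaction the sum is 19.5 kcal/mol, the computed barrier 19.9 kcal/mol: a gap of 0.4 kcal/mol, inside the margin.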